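Around the reacting atoms of `CC(C)[C:2](=[O:4])[N:1](C)[Si:8](C)(C)C` sit an isopropyl group on the carbonyl carbon C2, a methyl group on the nitrogen N1, and three methyl groups on the silicon Si8, which is itself bonded to N1. The molecule on the right is `CC(C)/[C:2]([O:4][Si:8](C)(C)C)=[N:1]\C`. As drawn, from left to right, this step is a 1,3-shift of a silyl group from nitrogen to oxygen. The left-hand molecule is a neutral, open-chain amide: C2 has a double bond to O4 and a single bond to N1, and the isopropyl group is its third neighbour. O4 has C2 as its one neighbour there. N1 carries three single bonds, to C2, to its methyl group and to Si8. The right-hand molecule is an imidate, a neutral isomer of the amide, with the silyl group on oxygen. Here O4 has two neighbours, C2 and Si8, and N1 has two, C2 and the carbon of its methyl group. Si8-O4 is the new bond on the product side, and Si8-N1 is gone. C2-O4 drops to a single bond, and N1-C2 rises to a double bond. One set of geometries, optimised at B3LYP-D3(BJ)/def2-SVP, serves both levels; each reaction energy is taken between the reactant and the product, each at its lowest located minimum; all energies are electronic energies in the gas phase. This step's reaction energy reads 1.7 kcal/mol at B3LYP/def2-SVP and 3.6 kcal/mol at B3LYP-D3(BJ)/def2-SVP: the reaction energy shifts by +1.9 kcal/mol. Within the class, over 198 counted steps, the same change of level shifts the reaction energy by +1.9 kcal/mol in the median, by +1.0 kcal/mol to +3.6 kcal/mol in eight of ten; among those counted, this step lies inside that span. For a further step in this class, the reaction energy at B3LYP-D3(BJ)/def2-SVP is estimated as the one at B3LYP/def2-SVP plus 1.9 kcal/mol, usually to within 1.7 kcal/mol (how far that span reaches from its median); it is the shift's spread that the margin measures: how near either level comes to the true value is another matter. Worked on this step, 1.7 kcal/mol plus 1.9 kcal/mol makes 3.6 kcal/mol: the value at B3LYP-D3(BJ)/def2-SVP, to the tenth.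

How often such an estimate holds was counted on some computed cases of the class; for further cases it may hold less often.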